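`C[Si](C)(C)[C@H:4]1[CH:7]=[CH:8][O:6]1>>C[Si](C)(C)/[CH:4]=[CH:7]/[CH:8]=[O:6]`

`Fc1ccccc1[C@@H:4]1[CH:7]=[CH:8][O:6]1>>Fc1ccccc1/[CH:4]=[CH:7]/[CH:8]=[O:6]`

Each of the two reactions drawn here, read from left to right, is a four-electron ring opening of a 2H-oxete.

The trimethylsilyl member and the 2-fluorophenyl member start from the same kind of molecule, a four-membered ring of three carbons and one oxygen. The ring oxygen O6 is bonded to C8 and C4. C8 and C7 each carry one hydrogen and are joined by the ring's double bond. C4 is the saturated ring carbon, bonded to C7, O6, one hydrogen and a substituent. In each reaction one bond breaks, O6-C4, and the ring opens there. O6-C8 rises to a double bond, C7-C4 rises to a double bond, and C8-C7 drops to a single bond. No bond forms between atoms that were unconnected in the ring.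

The one group that changes is the substituent on C4, an atom that loses a bond in the opening. The trimethylsilyl member has silicon attached directly to C4. The 2-fluorophenyl member has an aromatic ring carbon attached there, with fluorine on the neighbouring ring carbon. Each product is an open-chain unsaturated aldehyde, drawn trans about C7-C4, with O6 on the aldehyde carbon C8 and the substituent still on C4.

Both media are asked on one set of geometries, optimised in the gas phase; the kind of energy and the level stay the same throughout: electronic energy, at B3LYP-D3(BJ)/def2-SVP; which barrier is the lower is said only for gaps over 1.0 kcal/mol; both members' barriers are counted from the reactant at its lowest located minimum.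

In the gas phase the barrier is 25.4 kcal/mol for the trimethylsilyl member and 19.1 kcal/mol for the 2-fluorophenyl member: the 2-fluorophenyl member has the lower one, by 6.3 kcal/mol.

The trimethylsilyl member comes to a barrier of 24.7 kcal/mol in a conductor-like polarizable continuum model of toluene, the 2-fluorophenyl member to one of 17.8 kcal/mol: the two lie 6.9 kcal/mol apart, and the 2-fluorophenyl member has the lower barrier.

Between the gas phase and the conductor-like model of toluene the two barriers move by -0.7 kcal/mol (the trimethylsilyl member) and -1.3 kcal/mol (the 2-fluorophenyl member); the 2-fluorophenyl member's barrier less the trimethylsilyl member's makes a gap of -6.3 kcal/mol before the change and of -6.9 kcal/mol after, a move of 0.6 kcal/mol.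

For the 368 pairs counted in this class, which 264 reactions make up, a barrier's move has a median size of 1.0 kcal/mol, a gap's move one of 0.2 kcal/mol, and eight of ten gaps move by no more than 0.5 kcal/mol; 296 of the pairs have a gap that is called in the gas phase: in the conductor-like model of toluene the order is kept in 289 of these, turned round in none and too close to call in 7; this pair is among those counted.

When a further pair of the class is taken up, the gap in the gas phase carries over to the conductor-like model of toluene as it is, within 0.5 kcal/mol in eight cases of ten; a barrier by itself moves by 1.0 kcal/mol in the median, at least twice as far as a gap (0.2 kcal/mol); how true the continuum model is lies outside these numbers.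

Here the gap moves by 0.6 kcal/mol and so lies beyond the 0.5 kcal/mol that eight of ten keep; the 2-fluorophenyl member has the lower barrier in the gas phase and in the conductor-like model of toluene alike: the order holds.

How often such an estimate holds was counted on some computed cases of the class; for further cases it may hold less often.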